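What sits on the atoms that react? The step as drawn is `C[c:5]1[n:4][n:6][n:8](-c2ccccc2-c2cccc(Cl)c2)[n:3]1>>C[C:5]#[N+:3][N-:8]c1ccccc1-c1cccc(Cl)c1.[N:4]#[N:6]`. C5 carries a methyl group, and N8 carries a phenyl ring whose ortho position holds a second phenyl ring bearing chlorine. N3, N4 and N6 carry no substituent. The ring of `C[c:5]1[n:4][n:6][n:8](-c2ccccc2-c2cccc(Cl)c2)[n:3]1` has five members: C5, N4, N6, N8 and N3. The step drawn here, read from left to right, is a loss of dinitrogen from a 2-substituted tetrazole to a nitrile imine. What must change? C5-N4 and N8-N6 break, N4 and N6 leave as `N#N`, and C5, N3 and N8 end up in `CC#[N+][N-]c1ccccc1-c1cccc(Cl)c1`.

What would one predict from these structures alone? The forecaster reasoned that all the ring bonds were strong. It expected the barrier to be paid for mainly by the stability of the dinitrogen formed and by delocalization already present in the forming dipole. The methyl group on C5 was thought to give a small stabilization of the cationic character there. The biaryl group on N8 should delocalize the negative end of the dipole and should lower the transition state somewhat. The chlorinated ring should have little influence. The forecaster reasoned that the lost ring bonds would be only partly compensated by the triple bonds formed. Electronic energy should therefore make the step uphill.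

How high is the saddle point, and by what measure? Any number needs its terms, and here the level is ωB97M-V/def2-TZVP//B3LYP-D3(BJ)/def2-SVP in the gas phase, the energies are given in electronic energy and a barrier is counted from the reactant at its lowest located minimum, unless something else is named. The climb comes to a 46.5 kcal/mol barrier at ωB97M-V/def2-TZVP//B3LYP-D3(BJ)/def2-SVP in the gas phase, in electronic energy, above the reactant at its lowest located minimum. The blind forecast of 38.0 kcal/mol for the barrier in electronic energy above the reactant at its lowest located minimum at ωB97M-V/def2-TZVP//B3LYP-D3(BJ)/def2-SVP in the gas phase lies 8.5 kcal/mol under the calculated value.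

What happens once vibrations enter? Zero-point energy brings a 43.0 kcal/mol barrier at ωB97M-V/def2-TZVP//B3LYP-D3(BJ)/def2-SVP in the gas phase, in electronic energy with zero-point energy, above the reactant at its lowest located minimum. Enthalpy comes next, with a 43.6 kcal/mol barrier at ωB97M-V/def2-TZVP//B3LYP-D3(BJ)/def2-SVP in the gas phase, in enthalpy, above the reactant at its lowest located minimum. For free energy the calculation has a 42.2 kcal/mol barrier at ωB97M-V/def2-TZVP//B3LYP-D3(BJ)/def2-SVP in the gas phase, in free energy (harmonic, 1 atm), above the reactant at its lowest located minimum. The treatment of low modes after Grimme lets each vibration's entropy lie between that of a harmonic oscillator and that of a free rotor, the softer the vibration the closer to the rotor, while zero-point energy and enthalpy stay harmonic. Treated in that way, the vibrations yield a 42.4 kcal/mol barrier at ωB97M-V/def2-TZVP//B3LYP-D3(BJ)/def2-SVP in the gas phase, in free energy (low modes after Grimme, 1 atm), above the reactant at its lowest located minimum. Does the standard state change the answer? Taken at the other standard state, the harmonic count stands at a 42.2 kcal/mol barrier at ωB97M-V/def2-TZVP//B3LYP-D3(BJ)/def2-SVP in the gas phase, in free energy (harmonic, 1 M), above the reactant at its lowest located minimum. The count with low modes after Grimme stands at a 42.4 kcal/mol barrier at ωB97M-V/def2-TZVP//B3LYP-D3(BJ)/def2-SVP in the gas phase, in free energy (low modes after Grimme, 1 M), above the reactant at its lowest located minimum.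

From where is the climb counted? The path has a starting point of its own, and from it the calculation counts a 46.3 kcal/mol barrier at ωB97M-V/def2-TZVP//B3LYP-D3(BJ)/def2-SVP in the gas phase, in electronic energy, above the minimum at the reactant end of the path.

Where does the step lead? The path ends with a 17.7 kcal/mol reaction energy at ωB97M-V/def2-TZVP//B3LYP-D3(BJ)/def2-SVP in the gas phase, in electronic energy, between the minima at the two ends of the path. The same pair of minima shows a 14.4 kcal/mol reaction energy at B3LYP-D3(BJ)/def2-SVP in the gas phase, in electronic energy, between the minima at the two ends of the path. The separate molecules come to a 20.2 kcal/mol reaction energy at ωB97M-V/def2-TZVP//B3LYP-D3(BJ)/def2-SVP in the gas phase, in electronic energy, between the separate, relaxed molecules of the two sides. On the energy of the step: the blind forecast of 13.0 kcal/mol for the reaction energy in electronic energy between the separate, relaxed molecules of the two sides at ωB97M-V/def2-TZVP//B3LYP-D3(BJ)/def2-SVP in the gas phase lies 7.2 kcal/mol under the calculated value.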